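Look at this drawing and see which groups sit on the reacting atoms: `C[C:9]([CH3:6])=[CH:4][N-:1][N+:2]#[C:8]c1ccccc1F>>C[C:9](=[CH2:6])/[CH:4]=[N:1]\[N:2]=[CH:8]\c1ccccc1F`. On the left, C6 is a methyl carbon on C9, and C9 carries another methyl group that bears no label. C8, at the far end of the chain, bears a phenyl ring with a fluorine ortho to C8. The step drawn here, read from left to right, is a [1,6] shift of hydrogen from a methyl group, cis to the dipole on the far carbon of the vinyl group, to the nitrile carbon of an N-vinyl nitrile imine, giving an azine. This shift is one of two rival steps of this nitrile imine, and this calculation does not show it to beat the other, ring closure to a 4H-pyrazole.

What is the molecule on the left? It is an open chain with a pair of formal charges: N1 carries the minus, N2 the plus. N2-C8 is drawn as a triple bond and C9-C4 as the double bond of the vinyl group. And the molecule on the right? It is a neutral azine with the same atoms, and it carries no formal charge. C6 is a methylene end there, and C8 holds the former H6 beside its ring.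

Which bonds are new, and which are gone? H6-C8 forms, and H6-C6 breaks. What happens to the chain between those two carbons? C6-C9 rises to a double bond, C9-C4 drops to a single bond, C4-N1 rises to a double bond, and N2-C8 drops to a double bond.

Throughout this class one molecule becomes another; energies, geometries and harmonic frequencies alike come from B3LYP-D3(BJ)/def2-SVP, gas phase; both reaction energies are differences between the reactant and the product, each at its lowest located minimum, product side less reactant side; 298.15 K, every species an ideal gas at 1 atm; the entropy term means minus the temperature times the entropy of the product side less that of the reactant side, so lost entropy shows as a plus. The electronic reaction energy of this step, -20.3 kcal/mol, becomes -18.0 kcal/mol in free energy: the correction amounts to +2.3 kcal/mol. As many molecules come out as went in, so free motion is neither won nor lost to speak of: the entropy term alone comes to +1.9 kcal/mol; zero-point energy and thermal enthalpy account for the other +0.4 kcal/mol of the correction. Class aside, over 17,607 computed steps in which one molecule becomes another, none larger than 26 non-hydrogen atoms, the corrections have their median at +0.1 kcal/mol; -1.6 kcal/mol to +3.1 kcal/mol holds four in five; so the rule by the count of molecules reads, for a step of no known class: its electronic reaction energy unchanged, with 3.0 kcal/mol as the margin. Narrowed to this class (99 counted steps) the median correction is +1.4 kcal/mol and four in five fall between +0.6 kcal/mol and +2.5 kcal/mol; this step lies inside that range. Knowing the class sharpens the estimate: add 1.4 kcal/mol to the electronic reaction energy of a further step to reach the one in free energy, margin 1.1 kcal/mol (that range's widest reach from the median: at least four in five of the counted corrections are inside that margin); a margin here is on the correction alone, not on the reaction energy's own accuracy; the class's margin, 1.1 kcal/mol, is more than half of its median correction's 1.4 kcal/mol: the class's rule tells the sign of the correction rather than its size. Worked on this step, the rule by the count of molecules keeps -20.3 kcal/mol; the calculation has -18.0 kcal/mol; the two lie 2.3 kcal/mol apart, inside the count's margin of 3.0 kcal/mol. By the class's rule the estimate is -20.3 kcal/mol plus 1.4 kcal/mol, or -18.9 kcal/mol: a gap of 0.9 kcal/mol to the computed -18.0 kcal/mol, inside that rule's margin of 1.1 kcal/mol; of the two the class's rule lands nearer.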